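`C[C:2]1=[C:9](C)[C@@H:5](Br)[C:3]1=O`

What does swapping the bromo group on C5 for a trifluoromethyl group do to this ring opening?

Let us start with the drawings and go slowly. The bromo member starts from `C[C:2]1=[C:9](C)[C@@H:5](Br)[C:3]1=O`, and the trifluoromethyl member starts from `C[C:2]1=[C:9](C)[C@@H:5](C(F)(F)F)[C:3]1=O`. Each reactant is a four-membered ring bearing a carbonyl group. C2 and C9 share the ring double bond, and each of them carries a methyl group. C3 is the carbonyl carbon, bonded to C2 and C5. C5 carries one hydrogen and the group that varies, and its other ring neighbour is C9.

Now follow the atoms through the reaction, written here for the bromo member: `C[C:2]1=[C:9](C)[C@@H:5](Br)[C:3]1=O>>C[C:2](/[C:9](C)=[CH:5]\Br)=[C:3]=O`. The C3-C5 bond breaks. C9-C5 rises to a double bond, C2-C9 drops to a single bond, and C3-C2 rises to a double bond. The open-chain products are `CC(=C=O)/C(C)=C\Br` and `CC(=C=O)/C(C)=C\C(F)(F)F`. The varied group therefore sits directly on an atom of the breaking bond, and everything else in the two molecules is identical.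

From the structures alone, the forecaster mistakenly took the group on C5 to turn outward as the ring unfolds; the drawn products have it cis to C2, so it turns inward. The forecaster reasoned that bromine would bring lone pairs able to feed the antibonding combination of the breaking bond. It also argued that a large and polarizable bromine would soften that bond. The forecaster judged that the trifluoromethyl group would lack such lone pairs and give the breaking bond no such help. It expected the bromo member to open with the lower barrier and guessed a size for the gap.

What follows is electronic energy at ωB97M-V/def2-TZVP on geometries from B3LYP-D3(BJ)/def2-SVP in the gas phase wherever nothing else is named, with each barrier counted from the reactant at its lowest located minimum. The blind forecast that the bromo member would have the lower barrier does not hold: the barrier in electronic energy above the reactant at its lowest located minimum at ωB97M-V/def2-TZVP//B3LYP-D3(BJ)/def2-SVP in the gas phase for the trifluoromethyl member, 30.8 kcal/mol, is lower than that for the bromo member, 37.6 kcal/mol. On the size of the gap, the blind forecast of 5.0 kcal/mol for the gap by which the bromo member would lie below the other, both barriers taken in electronic energy above the reactant at its lowest located minimum at ωB97M-V/def2-TZVP//B3LYP-D3(BJ)/def2-SVP in the gas phase, came out 11.8 kcal/mol too large. Between the two members, the barrier in electronic energy above the reactant at its lowest located minimum at ωB97M-V/def2-TZVP//B3LYP-D3(BJ)/def2-SVP in the gas phase of the bromo member lies 6.8 kcal/mol above that of the trifluoromethyl member.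

Next, look at each member's transition state. The group stands on C5. The atoms to ask about are the two ends of the breaking bond, C3 and C5. By bond order is meant the Wiberg bond order in the IAO basis, by charge the IAO charge, at B3LYP-D3(BJ)/def2-SVP. At those two atoms, the two members are about the same in the charge on C3 and the charge on C5, all at the transition state. As for where the saddle point stands on the path, the transition state is late in both members.

How does the step end? The reaction energy in electronic energy between the separate, relaxed molecules of the two sides at ωB97M-V/def2-TZVP//B3LYP-D3(BJ)/def2-SVP in the gas phase for the trifluoromethyl member, 8.4 kcal/mol, and that for the bromo member, 8.5 kcal/mol, are about the same. Taken on the method that supplied the geometries, the barrier in electronic energy above the reactant at its lowest located minimum at B3LYP-D3(BJ)/def2-SVP in the gas phase for the bromo member, 35.1 kcal/mol, is higher than that for the trifluoromethyl member, 28.6 kcal/mol.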